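`Clc1ccc(/[CH:6]=[S+:1]/[O-:3])cc1.FC(F)(F)[C:7]#[CH:8]>>FC(F)(F)[C:7]1=[CH:8][O:3][S:1][C@@H:6]1c1ccc(Cl)cc1`

`Clc1ccc(/[CH:6]=[S+:1]/[O-:3])cc1.c1csc([C:7]#[CH:8])c1>>Clc1ccc([C@@H:6]2[S:1][O:3][CH:8]=[C:7]2c2cccs2)cc1`

The two reactions shown share their class: either one, taken from left to right as drawn, is a 1,3-dipolar cycloaddition of a sulfine (a thiocarbonyl oxide) to an alkyne.

The same sulfine stands on the left-hand side of both the trifluoromethyl member and the 2-thienyl member: C6 carries one hydrogen and the chlorophenyl ring, a double bond joins C6 to S1, and S1 holds O3, with a formal plus charge on S1 and a formal minus charge on O3. Its partner on the left is a terminal alkyne, with a triple bond between C7 and C8 and a hydrogen on C8. The right-hand side of each member is one neutral molecule, a five-membered ring running C6, S1, O3, C8, C7 and back to C6.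

Two bonds form, the same two in both members. C6-C7 joins the sulfine carbon to the alkyne carbon that bears the group, and O3-C8 joins the oxygen to the alkyne carbon that bears the hydrogen. C6-S1 is a double bond on the left and a single bond on the right. C7-C8 is a triple bond on the left and a double bond on the right. No pair of bonded atoms is parted, and the formal charges are gone.

The one group that differs sits on C7. The trifluoromethyl member has a trifluoromethyl group there, bonded through its carbon, and the 2-thienyl member has a 2-thienyl ring, bonded through the ring carbon next to sulfur. On the left that group stands directly on an atom of the triple bond. On the right it stands directly on ring atom C7, which belongs to the ring double bond and to the new bond to C6.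

One definition serves both members: right-hand side less left-hand side, taken between the separate, relaxed molecules of the two sides; reactants and products keep the structures optimised at B3LYP-D3(BJ)/def2-SVP, where their harmonic frequencies are computed as well; the four reaction energies are computed at B3LYP-D3(BJ)/def2-SVP for the gas phase; which member has the lower, that is the more negative, reaction energy is said only for differences above 1.0 kcal/mol; free energy is meant at 298.15 K, with each molecule as an ideal gas at 1 atm; both reactions join two molecules into one; the entropy lost with the free motion of two molecules enters only the free energy, with a plus sign.

In electronic energy the reaction energy of the trifluoromethyl member is -70.0 kcal/mol and that of the 2-thienyl member -62.5 kcal/mol; the difference comes to 7.5 kcal/mol, and the lower value belongs to the trifluoromethyl member.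

In free energy, -53.2 kcal/mol is computed as the reaction energy of the trifluoromethyl member, -45.0 kcal/mol as that of the 2-thienyl member; the two differ by 8.2 kcal/mol, with the trifluoromethyl member the lower.

Subtracting the trifluoromethyl member's reaction energy from the 2-thienyl member's gives the energy of a formal exchange: the 2-thienyl member's reaction forwards, the trifluoromethyl member's backwards.

The step from electronic energy to free energy changes the reaction energy of the trifluoromethyl member by +16.8 kcal/mol and that of the 2-thienyl member by +17.5 kcal/mol: the difference goes from +7.5 kcal/mol to +8.2 kcal/mol, a change of 0.7 kcal/mol.

From 461 reactions of this class 566 pairs were formed and counted: a reaction energy shifts by 17.2 kcal/mol in the median, a difference by 0.6 kcal/mol (sizes only); eight in ten differences change by 1.0 kcal/mol at most; 435 pairs can be ranked in electronic energy, and in free energy the ranking is unchanged in 403, reversed in none and lost, as too close, in 32; this pair is part of that count.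

For a pair of the class that was not counted, take the difference as it stands in electronic energy and use that value in free energy: eight pairs out of ten stay within 1.0 kcal/mol; in 403 of the 435 ranked pairs the lower member stays the same; for a single reaction energy the median shift is 17.2 kcal/mol, two times the difference's 0.6 kcal/mol or more; the 1.0 kcal/mol reflects how the differences scatter, not how accurate the harmonic treatment is.

This pair's own difference changes by 0.7 kcal/mol between the two settings, within the rule's 1.0 kcal/mol; in electronic energy as in free energy, the lower reaction energy belongs to the trifluoromethyl member.

How often such an estimate holds was counted on some computed cases of the class; for further cases it may hold less often.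

The def2-SVP basis is too small for the bonds of oxidised sulfur. The electronic reaction energies are better taken from ωB97M-V/def2-TZVP, which on the same geometries gives -59.5 kcal/mol for the trifluoromethyl member and -52.5 kcal/mol for the 2-thienyl member.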